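Which bonds have to be made and broken in `[H]/N=[C:9]1\[C-:8](O)[C@@H:2](N)[N@H+:3]1O>>[H]/N=[C:9](\[C:8](O)=[CH:2]\N)[NH:3]O`?

N3-C2 is the one bond to break, and C8-C2 rises to a double bond. The steps classed with this one are steps that start from one molecule, taken from a public data set and computed anew; they share one pattern of bonds with it: a carbon-nitrogen bond breaks and a carbon-carbon single bond becomes a double bond. In the steps of one class the same bonds change and the same ones share an atom; the members have at most 10 non-hydrogen atoms.

Look at the reactant as drawn. It is a four-membered ring that runs through C9, C8, C2 and N3 and back to C9. It carries two formal charges on a neutral whole: C8 bears the negative charge and a hydroxyl group, and N3 bears the positive charge, a hydrogen and a hydroxyl group. C2, the carbon at the other end of the bond that breaks, bears a hydrogen and an amino group. C9 lies between C8 and N3 in the ring and carries an imine nitrogen outside it, joined by a double bond. No pair of atoms becomes newly bonded in this step: C8 and C2 are neighbours in the ring already. The product is an open chain with no formal charge on any atom. Its new feature is the double bond between C8 and C2, and N3 is now an uncharged nitrogen whose only bond to carbon goes to C9.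

Gas phase, electronic energies, barriers from the minimum at the reactant end of the path; the geometries come from B3LYP-D3(BJ)/def2-SVP. +0.2 kcal/mol: by so much this step's barrier moves from B3LYP/def2-SVP, 2.3 kcal/mol, to B3LYP-D3(BJ)/def2-SVP, 2.5 kcal/mol. In its class, 87 steps computed alike, the same change comes to +0.2 kcal/mol in the median and to between -0.1 kcal/mol and +0.5 kcal/mol in eight of ten: this step lies inside that span. A small median move, +0.2 kcal/mol: the allowance is what to mind; for a next step computed alike expect the barrier at B3LYP-D3(BJ)/def2-SVP within 0.3 kcal/mol of its barrier at B3LYP/def2-SVP plus the class's median: the sum lay that near in eight of ten or more of the steps counted. This step itself: 2.3 kcal/mol at B3LYP/def2-SVP against 2.5 kcal/mol at B3LYP-D3(BJ)/def2-SVP, 0.2 kcal/mol apart; with the median added 2.5 kcal/mol, 0.0 kcal/mol apart: within the allowance. This step belongs to the 87 steps counted.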